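`C=CC[N+:6](=[CH2:1])[O-:2].CCOC(=O)[C:8]#[CH:4]`

Two bonds have to be made here, C1-C4 and O2-C8, and you can read both off the reaction as drawn: `C=CC[N+:6](=[CH2:1])[O-:2].CCOC(=O)[C:8]#[CH:4]>>C=CC[N:6]1[CH2:1][CH:4]=[C:8](C(=O)OCC)[O:2]1`.

As drawn, from left to right, this step is a 1,3-dipolar cycloaddition of a nitrone to an alkyne.

What else has to change? C1-N6 is drawn as a double bond in the reactant, and it drops to a single bond. C4-C8 is the triple bond of the alkyne, and it drops to a double bond. Does any bond break outright? None does: every pair of atoms joined in the reactants is still joined in the product.

Now look at what sits on the reacting atoms, beginning with the nitrone, `C=CC[N+:6](=[CH2:1])[O-:2]`. Its three reacting atoms are C1, N6 and O2, with N6 in the middle. C1 is a methylene end and bears two hydrogens and nothing else. N6 has a formal positive charge and bears an allyl group, whose own double bond is the same on both sides of the reaction. O2 has a formal negative charge and is bonded to N6 alone.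

And the alkyne, `[CH:4]#[C:8]C(=O)OCC`? Its two reacting atoms are C4 and C8. C4 is the terminal carbon and bears one hydrogen. C8 bears the ethyl ester group, attached through the carbonyl carbon.

Which end goes to which? As drawn, the methylene end C1 meets the hydrogen-bearing C4, and O2 meets C8, the carbon with the ester group.

What do you get? Follow the atoms around the product, `C=CC[N:6]1[CH2:1][CH:4]=[C:8](C(=O)OCC)[O:2]1`: N6, C1, C4, C8, O2, and back to N6. That is a five-membered ring, with nitrogen and oxygen as neighbours. C1 is now a ring methylene between N6 and C4. C4 keeps its hydrogen, C8 keeps its ester group, and the double bond of the ring lies between them. The allyl group stays on N6, and the product carries no formal charges.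

And between the two ends of the path? At the saddle point the reacting atoms C1, C4, C8, O2 and N6 form a ring of five atoms, with C1-C4 and O2-C8 both still in the making.

A bond's progress is the share made of its change in Wiberg bond order from end to end of the path; the energies, electronic, in the gas phase, at B3LYP-D3(BJ)/def2-SVP, count from the complex of the two partners.

This step's barrier is 12.2 kcal/mol and its reaction energy -44.5 kcal/mol.

The saddle point in numbers: C1-C4 2.06 Å (bond order 0.41) and O2-C8 2.30 Å (bond order 0.23).

On the mean the two forming bonds have come 31% of their way at the saddle point; the 223 steps of its class computed alike show a median of 31%, eight of ten between 28% and 33%: this step lies inside that span.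

Halved at the median of their reaction energies, -43.3 kcal/mol, these steps show a median of 29% at the saddle points of the more downhill half and of 32% in the other half: in this class the bonds have come less far at the saddle points of the more downhill steps; this step is of the more downhill half.

Beside two other classes computed alike, from the most downhill on, each with its median reaction energy and the median of how far the bonds have come at its saddle points: this step's own class, 223 steps: -43.3 kcal/mol, 31%; 195 steps of the kind a rearrangement of an isocyanide to a nitrile: -19.3 kcal/mol, 61%; 333 steps of the kind a cheletropic loss of carbon monoxide from a cyclic ketone to a diene: +28.4 kcal/mol, 58%.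

On a next step of this step's class allow for 3 points to either side of the class's median: eight of ten or more of its steps lie within that; less far the more downhill that next step is.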